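The question is how high the barrier of the step `C1CCCC1Nc1nc(n[c:1]([Cl:4])c1OC)N1CCN(C)CC1.[NH:9]1CCCC1>>C1[NH+:9](CCC1)[c:1]1c(OC)c(NC2CCCC2)nc(n1)N1CCN(C)CC1.[Cl-:4]` stands, and how long the two changing bonds are at its transition state.

The forecaster reasoned that nothing would stabilise the charge separating between the two partners. It concluded that one single transition state should carry both bond changes. The forecaster judged the substrate poorly activated. It argued that the cyclopentylamino and piperazinyl groups would donate strongly into the ring and raise the barrier. The methoxy group was expected to add electron density and little help. The forecaster judged pyrrolidine a good, compact nucleophile. It expected a contact from the hydrogen on N9 to the departing chlorine to ease the charge separation. It also expected a free energy penalty for bringing two molecules together, on top of the electronic cost. For C1-N9 it expected a bond somewhat longer than a normal single bond, since C1 should be nearly tetrahedral at the transition state. It expected C1-Cl4 to be clearly stretched, since the departure of chloride should drive the event.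

As drawn, the step is an attack of a neutral amine at a heteroaryl carbon that carries chlorine.

The substrate is built on a six-membered ring with two ring nitrogens. As drawn, C1 bears Cl4 in the substrate and N9 of the pyrrolidine in the product, so C1-N9 forms and C1-Cl4 breaks. The products are a positively charged ammonium-substituted ring and a chloride anion.

Barriers start from the separate molecules, as gas-phase free energy (298 K, 1 atm, low modes treated after Grimme), unless noted. A neural network potential named OrbMol v2 produced the coordinates and energies.

The calculation gives the step a 28.9 kcal/mol barrier. The blind forecast of 41.0 kcal/mol for the barrier turned out 12.1 kcal/mol too high. The path was traced from one starting conformer.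

Now the two bonds. GFN2-xTB supplied both the charges and the Wiberg bond orders. On the new bond to nitrogen, the saddle point has a bond order of 0.51 for C1-N9 at the saddle. Set side by side, the two pictures have C1-N9 measuring 1.46 Å at the path's product end and C1-N9 measuring 1.78 Å at the saddle. The guess of 1.63 Å for C1-N9 was 0.15 Å too short.

The bond to chlorine comes out with a bond order of 0.77 for C1-Cl4. Its two pictures have a C1-Cl4 separation of 1.74 Å in the path's first minimum and C1-Cl4 measuring 1.89 Å at the saddle point. The forecast of 2.25 Å for C1-Cl4 was 0.36 Å too long. The potential approximates ωB97M-V with def2-TZVPD. A fit to DFT on similar steps lowered the energy of the saddle point by three tenths of a kcal/mol.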